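How far along its path does the saddle point of `C[C:2](C)=[C:7]=O.C[C:6]#[C:1]C#N>>C[C:2]1(C)[C:7](=O)[C:6](C)=[C:1]1C#N` lie, and does this step go with the rest of its class?

Start with the bonds that have to be made. C2-C1 is a new bond, joining the end of the ketene that carries the two methyl groups to the end of the alkyne that carries the cyano group. C7-C6 is the other new bond, joining the ketene carbon that carries the oxygen to the end of the alkyne that carries the methyl group. Now the bonds that have to give way. C2-C7, a double bond in the ketene, drops to a single bond. C6-C1, a triple bond in the alkyne, drops to a double bond. Neither of these is cut outright: C2 and C7 stay bonded, and so do C6 and C1.

Read the product round its ring and the atoms run C2, C7, C6, C1, with C1 joined back to C2. The ring of the product has four members. Its carbon-oxygen double bond comes unchanged from the ketene, as drawn.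

The step drawn here, read from left to right, is a [2+2] cycloaddition of a ketene with an alkyne to a cyclobutenone.

Now look at what each reacting atom carries, as drawn. C2 bears two methyl groups in the ketene and keeps both in the product, where it has four carbon neighbours: the two methyl carbons, C7 and C1. C7 bears the oxygen, and in the product it is the carbonyl carbon, with C2 and C6 as its neighbours in the ring. C6 bears one methyl group. C1 bears the cyano group, whose carbon-nitrogen triple bond is untouched in this step. None of the four reacting carbons bears a hydrogen. The alkyne has two different ends, and so does the ketene. The pairing as drawn puts the cyano group on C1 next to the two methyl groups on C2, and the methyl group on C6 next to the carbonyl carbon C7.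

At B3LYP-D3(BJ)/def2-SVP in the gas phase: electronic energies, counted from the complex of the two partners; a bond's progress is the share made of its change in Wiberg bond order between the path's two ends. The barrier comes to 28.4 kcal/mol, the reaction energy to -36.5 kcal/mol. At the saddle point C2-C1 measures 2.92 Å (bond order 0.13) and C7-C6 measures 1.80 Å (bond order 0.50). There the two forming bonds have come 32% of their way on the mean; in its class, 39 steps computed alike, the median is 42% and eight of ten lie between 29% and 46%: this step lies inside that span. Halved at the median of their reaction energies, -40.0 kcal/mol, these steps show a median of 36% at the saddle points of the more downhill half and of 45% in the other half: in this class the bonds have come less far at the saddle points of the more downhill steps; this step is of the less downhill half. The 154 classes computed alike, cut in three by their median reaction energies: in the most downhill third (-108.0 kcal/mol to -35.0 kcal/mol) the classes' saddle points lie at a median of 26%, in the middle third at 39%, in the third at the uphill end (-10.0 kcal/mol to +38.3 kcal/mol) at 51%; this step's class, at -40.0 kcal/mol, is of the first third; for related steps textbooks know this direction, the more downhill the earlier the saddle point, as the Hammond postulate. In 0 of every 100 steps of this step's class the bond that stands in C2-C1's place is further along at the saddle point than the one in C7-C6's, in 97 the other way round; in 3 the two are level or no call can be made; in this step C7-C6 is the further along. A next step of this step's class has 13 points to allow for around the class's median: eight of ten or more of its steps keep within that; less far the more downhill that next step is.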